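`C=C/[CH:8]=[N+:2](/C)[O-:5].CCO[C:4]#[CH:7]`

Five atoms make up the ring in which the bonds change, C8, N2, O5, C7 and C4, and the reaction as drawn is `C=C/[CH:8]=[N+:2](/C)[O-:5].CCO[C:4]#[CH:7]>>C=C[C@H:8]1[N:2](C)[O:5][CH:7]=[C:4]1OCC`. The first molecule is a nitrone. C8 carries one hydrogen and a vinyl group and is double-bonded to N2; N2 has a formal positive charge, a methyl group and a bond to O5, which has the formal negative charge. C8 and O5 are the two ends of this three-atom unit. The second molecule is ethoxyacetylene, a terminal alkyne with C4 and C7 joined by the triple bond: C4 carries the ethoxy group through its oxygen, and C7 carries a hydrogen. Two bonds form in the same step: C8-C4 joins the carbon end of the nitrone unit to the substituted alkyne carbon, and O5-C7 joins the oxygen end to the terminal alkyne carbon. C8-N2 drops to a single bond, and C4-C7 goes from a triple to a double bond. The new five-membered ring carries no formal charges, and C8 is now a saturated stereocentre.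

A card (a summary in numbers, counted over reactions of one class) of this reaction's class rests on 43 reactions that we have computed ourselves; each is, as drawn, a 1,3-dipolar cycloaddition of a nitrone to an alkyne; without exception they pair a nitrone with a terminal alkyne; of each the card counts the path that bonds the substituted carbon of the alkyne to the carbon end of the dipole. The card's members are told apart by the group on the nitrone's carbon and the group on the triple bond; no other drawn feature differs among them. Electronic energies throughout, at ωB97M-V/def2-TZVP//B3LYP-D3(BJ)/def2-SVP in the gas phase; barriers are measured from the separated molecules. From 7.8 kcal/mol to 16.5 kcal/mol run the middle eight tenths of the card's barriers; the median of all is 9.8 kcal/mol. Tried on its own members, each left out in turn, the median of the others misses the calculated barrier by 2.6 kcal/mol on the mean; 53% of these estimates lie within two kcal/mol. Estimated from the other members alone, this reaction's barrier is 9.6 kcal/mol. For this reaction the calculation gives a barrier of 15.3 kcal/mol. Against the card's middle eight tenths this barrier lies inside the span. Estimate and calculation lie 5.7 kcal/mol apart, the estimate too low; on the mean the card errs by 2.6 kcal/mol, so this miss is the larger. At the saddle point, eight of ten of the card's reactions show C8-C4 at 2.22 Å to 2.32 Å; estimate 2.25 Å, calculation 2.16 Å; eight of ten of the card's reactions show O5-C7 at 1.95 Å to 2.09 Å; estimate 2.02 Å, calculation 2.11 Å.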